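In `CC(=O)N[c:9]1o[cH:1][cH:5][cH:4]1.C/[CH:2]=[CH:6]\C=O>>CC(=O)N[C@:9]12O[C@H:1]([CH:5]=[CH:4]1)[C@@H:6](C=O)[C@H:2]2C`, C9 of the five-membered ring carries the acetylamino nitrogen and C1 carries hydrogen, and both are bonded to the ring oxygen; on the other partner, C2 carries a methyl group and C6 a formyl group. Two bonds form, C9-C2 and C1-C6. C2-C6, C9-C4 and C5-C1 each drop to a single bond, and C4-C5 rises to a double bond. The step drawn here, read from left to right, is a Diels-Alder reaction. The transition state treated here is exo, with the formyl group s-cis to the C2-C6 double bond.

How high is the barrier of this step, and how many numbers can one saddle point carry? From which zero is each of them counted?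

Here the level is ωB97M-V/def2-TZVP//B3LYP-D3(BJ)/def2-SVP in the gas phase, energies are told in electronic energy and a barrier is measured from the separated molecules, save where something else is named. The reference value for this saddle point is a 19.3 kcal/mol barrier above the separated molecules, in electronic energy at ωB97M-V/def2-TZVP//B3LYP-D3(BJ)/def2-SVP in the gas phase.

The kind of energy is the first thing to vary. Zero-point energy is the vibrational energy that a molecule retains even in its lowest state. With it, the saddle point has a 20.8 kcal/mol barrier above the separated molecules, in electronic energy with zero-point energy at ωB97M-V/def2-TZVP//B3LYP-D3(BJ)/def2-SVP in the gas phase. Next in the series, the barrier, counted from the separated molecules, moves by 0.6 kcal/mol when enthalpy takes the place of electronic energy at B3LYP-D3(BJ)/def2-SVP in the gas phase: the two values count as about the same. The free energy of the same saddle point gives a 34.7 kcal/mol barrier above the separated molecules, in free energy (harmonic, 1 atm) at ωB97M-V/def2-TZVP//B3LYP-D3(BJ)/def2-SVP in the gas phase. Treating the low modes separately yields a 35.1 kcal/mol barrier above the separated molecules, in free energy (low modes after Grimme, 1 atm) at ωB97M-V/def2-TZVP//B3LYP-D3(BJ)/def2-SVP in the gas phase. With the other standard state, the harmonic treatment yields a 32.8 kcal/mol barrier above the separated molecules, in free energy (harmonic, 1 M) at ωB97M-V/def2-TZVP//B3LYP-D3(BJ)/def2-SVP in the gas phase. The treatment of the low modes then yields a 33.2 kcal/mol barrier above the separated molecules, in free energy (low modes after Grimme, 1 M) at ωB97M-V/def2-TZVP//B3LYP-D3(BJ)/def2-SVP in the gas phase.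

Where does the count start? The two partners also form a complex at the reactant end of the path. Counted from the complex of the two partners the barrier in electronic energy at B3LYP-D3(BJ)/def2-SVP in the gas phase is 11.9 kcal/mol higher than counted from the separated molecules. Keep basis-set superposition in mind: with a double-zeta basis, partners that sit close use each other's basis functions, so the complex and the saddle point both come out a few kcal/mol too low relative to the separated molecules. The complex serves as a zero of its own. On that zero, the saddle point has a 28.8 kcal/mol barrier above the complex of the two partners, in electronic energy at ωB97M-V/def2-TZVP//B3LYP-D3(BJ)/def2-SVP in the gas phase. Its free-energy counterpart is a 31.3 kcal/mol barrier above the complex of the two partners, in free energy (harmonic, 1 M) at ωB97M-V/def2-TZVP//B3LYP-D3(BJ)/def2-SVP in the gas phase.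

Where does the step lead? The path shows a reaction energy that comes to 5.5 kcal/mol between the minima at the two ends of the path, in electronic energy at B3LYP-D3(BJ)/def2-SVP in the gas phase. The path also shows a reaction energy that comes to -5.1 kcal/mol between the minima at the two ends of the path, in electronic energy at ωB97M-V/def2-TZVP//B3LYP-D3(BJ)/def2-SVP in the gas phase.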